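Bonds to make and break, labels read off `O=c1o[cH:6][cH:7][cH:5][cH:3]1.Brc1ccc([CH:8]=[CH2:1])cc1>>O=C1O[C@H:6]2[CH:7]=[CH:5][C@@H:3]1[CH2:1][C@@H:8]2c1ccc(Br)cc1`: C3-C1 and C6-C8 are made, and what goes is double-bond order, with the atoms staying joined. The step drawn here, read from left to right, is a Diels-Alder reaction of a 2-pyrone with an alkene.

Pyrone partner, for my notes: a six-membered ring of five carbons and one oxygen. The carbonyl carbon, carrying the exocyclic oxygen, stands between the ring oxygen and C3. The ring oxygen's other neighbour is C6. Round the ring from there the carbons run C6, C7, C5, C3, each with one hydrogen. In the Kekulé drawing the double bonds are C7-C6 and C3-C5, with C5-C7 single between them. So the two ends of that four-carbon stretch are C3, next to the carbonyl carbon, and C6, next to the ring oxygen.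

Alkene partner: a styrene with bromine on the benzene ring, para to the alkene substituent. C8 carries one hydrogen and that aryl ring, C1 is the methylene end, and C1-C8 is the double bond.

Pairing as drawn: the methylene end C1 bonds to C3, and the aryl-bearing C8 bonds to C6. C7-C6 drops to a single bond. C3-C5 drops to a single bond. C1-C8 drops to a single bond. C5-C7 rises to a double bond.

New in the product: a six-membered all-carbon ring, C3, C1, C8, C6, C7, C5, with C5-C7 as its one double bond. The carbonyl carbon and ring oxygen now form a two-atom bridge across it, between C3 and C6. C3, C6 and C8 are drawn as stereocentres, and each keeps its one hydrogen.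

B3LYP-D3(BJ)/def2-SVP, gas phase, for energies, geometries and harmonic frequencies alike; in this class two molecules meet at the saddle point, and both barriers count from the separated molecules. Vibrations keep half a quantum each even at absolute zero: the zero-point energy; its change on the way to the saddle point goes into the barrier. The barrier goes from 14.6 kcal/mol in electronic energy to 16.2 kcal/mol with zero-point energy: by +1.6 kcal/mol. In the 34 reactions counted for this class the median correction is +1.5 kcal/mol, four in five from +1.3 kcal/mol to +1.7 kcal/mol. A margin of 0.2 kcal/mol around the electronic barrier plus 1.5 kcal/mol took in at least four in five of these reactions: keep it for a further reaction. Here: 16.1 kcal/mol by the sum, 16.2 kcal/mol by the calculation: 0.1 kcal/mol apart, inside the margin.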